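`C1CC1[N+:5](=[CH2:3])[O-:1].CCOC[C:7]#[CH:6]`

What does moving the ether oxygen along the chain on C7 do to the barrier and to the transition state in the two reactions `C1CC1[N+:5](=[CH2:3])[O-:1].CCOC[C:7]#[CH:6]>>CCOC[C:7]1=[CH:6][CH2:3][N:5](C2CC2)[O:1]1` and `C1CC1[N+:5](=[CH2:3])[O-:1].COCC[C:7]#[CH:6]>>COCC[C:7]1=[CH:6][CH2:3][N:5](C2CC2)[O:1]1`?

C3-C6 and O1-C7 have to be made, and no bond is drawn as breaking outright. C3-N5 drops to a single bond, C6-C7 drops from triple to double, and a ring of five atoms, O1, N5, C3, C6 and C7, closes. Both members start from `[CH2:3]=[N+:5]([O-:1])C1CC1`, with its cyclopropyl ring on N5. They differ in the alkyne alone: `[CH:6]#[C:7]COCC` in the ethoxy member, `[CH:6]#[C:7]CCOC` in the methoxymethyl member. The chain on C7 holds the same atoms in both. In the ethoxy member one carbon stands between C7 and the oxygen, in the methoxymethyl member two carbons. The carbon bonded to C7 is a methylene in both members, and what differs lies beyond it, away from the reacting atoms.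

Two questions are open. How high is the barrier in each member, and does the move reach the new bonds?

For the energies, unless something else is named, barriers are counted from the separated molecules and given in electronic energy, in the gas phase, at ωB97M-V/def2-TZVP//B3LYP-D3(BJ)/def2-SVP. Across the pair, from the methoxymethyl member to the ethoxy member the barrier in electronic energy above the separated molecules at ωB97M-V/def2-TZVP//B3LYP-D3(BJ)/def2-SVP in the gas phase goes down by 1.7 kcal/mol, from 13.3 kcal/mol to 11.6 kcal/mol.

Now the two transition states. The bond orders are of Wiberg's kind, in the IAO basis and the charges are IAO charges, at B3LYP-D3(BJ)/def2-SVP. C7 is the reacting atom that carries the chain, and O1-C7 is the bond that closes on it. What charge sits on C7 as O1 arrives? The optimised structures carry 0.02 e on C7 at the transition state of the methoxymethyl member and 0.00 e on C7 at the transition state of the ethoxy member.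

The other new bond, C3-C6, ends on the neighbour of C7. How far have the two forming bonds come, what charge sits on C3, O1 and C6, and how evenly do the bonds change? The two members are about the same in the mean share of their change in bond order that the two forming bonds have made, the charge on C3, the charge on O1, the charge on C6 and the synchronicity, all at the transition state.

Where on the path does each saddle point stand? The transition state is early in both members.

Each step ends at its ring, with the cyclopropyl ring on N5 and the chain on C7. The reaction energy in electronic energy between the separate, relaxed molecules of the two sides at ωB97M-V/def2-TZVP//B3LYP-D3(BJ)/def2-SVP in the gas phase for the methoxymethyl member, -52.3 kcal/mol, and that for the ethoxy member, -53.0 kcal/mol, are about the same.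

One comparison of the barriers closes the answer: the barrier in electronic energy above the separated molecules at B3LYP-D3(BJ)/def2-SVP in the gas phase for the methoxymethyl member, 6.6 kcal/mol, and that for the ethoxy member, 6.7 kcal/mol, are about the same.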